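`C[C@:8]12[C@@H](C(=O)C(F)(F)F)C[C@H:5]([CH:3]=[N:4]1)[N:6]=[N:2]2>>C[C:8]1=[N:4][CH:3]=[CH:5]C[C@@H]1C(=O)C(F)(F)F.[N:6]#[N:2]`

`C[C@@:8]12CC[C@@H:5]([CH:3]=[N:4]1)[N:6]=[N:2]2>>C[C:8]1=[N:4][CH:3]=[CH:5]CC1.[N:6]#[N:2]`

The two reactions shown share their class: either one, taken from left to right as drawn, is a retro-Diels-Alder loss of dinitrogen from the bridged adduct of an azine and an alkene or allene.

Both reactions share one bridged frame and one outcome: a single bicyclic molecule stands on the left-hand side, and two molecules stand on the right-hand side. On the left of each, C8 and C5 are the bridgeheads, tied by three bridges: N2 and N6, N4 and C3, and two ring carbons. C8 also carries a methyl group. On the right of each stand a six-membered ring, made of C8, N4, C3, C5 and the two ring carbons, and dinitrogen, made of N2 and N6.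

Two bonds of the left-hand side are gone on the right: C8-N2 and N6-C5. C8-N4 rises to a double bond, and C5-C3 rises to a double bond as well. C3-N4 drops to a single bond. N2-N6, a double bond on the left, is the triple bond of dinitrogen on the right.

The one change between the members sits on the ring carbon bonded to C8. In the trifluoroacetyl member that carbon carries a trifluoroacetyl group; in the hydrogen member it carries a hydrogen in that place. This position is next to C8 on both sides of the reaction, and on the right C8 is an end of the C8-N4 double bond. From C5 the position is further off, with a ring methylene between them.

Right-hand side less left-hand side, taken between the separate, relaxed molecules of the two sides: that is either member's reaction energy; the structures of reactants and products were optimised once, in the gas phase, and both media use them; a difference of 1.0 kcal/mol or less is too close to call; above that, the lower reaction energy is the more negative or less positive one; neither the kind of energy nor the level changes: each number is an electronic reaction energy at B3LYP-D3(BJ)/def2-SVP.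

In the gas phase, -33.7 kcal/mol is computed as the reaction energy of the trifluoroacetyl member, -31.6 kcal/mol as that of the hydrogen member; the two differ by 2.1 kcal/mol, with the trifluoroacetyl member the lower.

In a conductor-like polarizable continuum model of acetonitrile the reaction energy of the trifluoroacetyl member is -30.2 kcal/mol and that of the hydrogen member -29.0 kcal/mol; the difference comes to 1.2 kcal/mol, and the lower value belongs to the trifluoroacetyl member.

On paper, the hydrogen member's reaction forwards and the trifluoroacetyl member's backwards add up to an exchange, whose energy is the hydrogen member's reaction energy less the trifluoroacetyl member's.

The step from the gas phase to the conductor-like model of acetonitrile changes the reaction energy of the trifluoroacetyl member by +3.5 kcal/mol and that of the hydrogen member by +2.6 kcal/mol; with its sign, the difference is +2.1 kcal/mol before and +1.2 kcal/mol after the change, 0.9 kcal/mol apart.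

From 385 reactions of this class 416 pairs were formed and counted: one reaction energy shifts by 2.4 kcal/mol and a pair's difference by 0.3 kcal/mol (median sizes); in eight pairs out of ten the difference changes by 0.7 kcal/mol at most; of 191 pairs with a lower member in the gas phase, that member is still the lower in the conductor-like model of acetonitrile in 157, the other one in none, and the call is too close in 34; this pair is one of the pairs counted for the class.

For a pair of the class that was not counted, no correction is applied: the difference in the gas phase is taken over in the conductor-like model of acetonitrile, and eight times out of ten that misses by 0.7 kcal/mol or less; the lower member stays the lower in 157 of 191 pairs that can be ranked; a difference changes by 0.3 kcal/mol in the median, a reaction energy on its own shifts by 2.4 kcal/mol: at least twice as much; what is measured is the change of medium, not the error of the continuum model.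

In this pair the difference changes by 0.9 kcal/mol, outside the rule's 0.7 kcal/mol; the ranking is the same both times: the trifluoroacetyl member lies lower in the gas phase and in the conductor-like model of acetonitrile.

How often such an estimate holds was counted on some computed cases of the class; for further cases it may hold less often.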